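Which groups sit on the reacting atoms? The step as drawn is `C/[C:5](N)=[CH:3]\[CH:6]=[C:2](O)O>>C[C:5]1(N)[C:2](O)(O)[CH:6]=[CH:3]1`: C5 carries a methyl group and an amino group, C2 carries two hydroxyl groups, and C3 and C6, the inner carbons of the chain, carry one hydrogen each. A carbon-carbon bond forms, a carbon-carbon single bond becomes a double bond and two carbon-carbon double bonds become single bonds: this pattern the step shares with the other members of its class, steps that start from one molecule, all from a public data set, all recomputed alike. Of a structure only the changing bonds, and which of them have an atom in common, decide on membership; 10 non-hydrogen atoms is the largest member's size.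

What kind of molecule is the reactant? It is an open-chain conjugated diene whose four reacting carbons run C5, C3, C6, C2. The chain is drawn with double bonds at C5-C3 and C2-C6, and a single bond at C6-C3 joins them.

Which bonds change, and between which atoms? The two ends of the chain meet, and C2-C5 forms. C5-C3 drops to a single bond, C2-C6 drops to a single bond, and C6-C3 rises to a double bond.

What is new in the product? The product is a cyclobutene, a four-membered carbon ring. Its two neighbouring saturated ring carbons are C5, with the methyl and amino groups, and C2, with both hydroxyl groups; C3 and C6 are its alkene carbons, with one hydrogen each.

On geometries from B3LYP-D3(BJ)/def2-SVP throughout: electronic energies in the gas phase, with barriers from the minimum at the reactant end of the path.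

46.8 kcal/mol at B3LYP/def2-SVP, 46.0 kcal/mol at B3LYP-D3(BJ)/def2-SVP: this step's barrier moves by -0.8 kcal/mol between the two. Of its class 388 steps are computed alike: for them that move has a median of -0.5 kcal/mol, and eight of ten lie between -1.2 kcal/mol and +0.1 kcal/mol: this step lies inside that span. In the median the class hardly moves, by -0.5 kcal/mol: what matters is the allowance; for a next step computed alike expect the barrier at B3LYP-D3(BJ)/def2-SVP within 0.7 kcal/mol of its barrier at B3LYP/def2-SVP plus the class's median: it held in eight of ten or more of these steps. With nothing added this step's barriers at B3LYP/def2-SVP and at B3LYP-D3(BJ)/def2-SVP lie 0.8 kcal/mol apart; the class's median added gives a sum of 46.3 kcal/mol, 0.3 kcal/mol away: within the allowance. This step is itself among the 388 steps counted.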